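`C[C:3](=[CH2:1])[C:5](Cl)=[CH2:8].[CH2:6]=[O:4]>>C[C:3]1=[C:5](Cl)[CH2:8][CH2:6][O:4][CH2:1]1`

`CO[C:5]([C:3](C)=[CH2:1])=[CH2:8].[CH2:6]=[O:4]>>CO[C:5]1=[C:3](C)[CH2:1][O:4][CH2:6][CH2:8]1`

Each of the two reactions drawn here, read from left to right, is a hetero-Diels-Alder reaction of a diene with a heterodienophile.

The single change: the chloro member has a chlorine atom on C5 where the methoxy member has a methoxy group, attached through its oxygen. The rest of the drawing is shared by both. Each diene is the chain C1, C3, C5, C8 with double bonds C3-C1 and C8-C5 and a methyl group on C3; the partner in both is formaldehyde, with its double bond C6-O4. Two bonds form: C8-C6 and C1-O4. C3-C1, C8-C5 and C6-O4 each drop to a single bond, and C5-C3 rises to a double bond. The changed group sits on C5, an inner diene carbon that forms no new bond, next to C8, which forms one. Each product is a six-membered ring of C1, C3, C5, C8, C6 and O4, keeping the methyl group on C3 and the chlorine atom or methoxy group on C5.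

Both media use one set of geometries, optimised in the gas phase; the numbers compared are electronic energies at B3LYP-D3(BJ)/def2-SVP; no lower barrier is named where the two lie within 1.0 kcal/mol; both members' barriers are counted from the separated molecules.

The barriers in the gas phase are 15.8 kcal/mol for the chloro member and 15.3 kcal/mol for the methoxy member; at 0.5 kcal/mol apart the two are too close to call.

For the chloro member the barrier in a conductor-like polarizable continuum model of toluene is 16.1 kcal/mol, for the methoxy member it is 14.5 kcal/mol: the two lie 1.6 kcal/mol apart, and the methoxy member has the lower barrier.

With the change of medium the chloro member's barrier moves by +0.3 kcal/mol and the methoxy member's by -0.8 kcal/mol; with its sign, as the methoxy member's barrier less the chloro member's, the gap reads -0.5 kcal/mol and then -1.6 kcal/mol: a move of 1.1 kcal/mol.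

Across 507 counted pairs of 515 reactions in this class, 0.5 kcal/mol is the median size of a barrier's move and 0.3 kcal/mol that of a gap's; eight of ten gaps move by 0.7 kcal/mol or less; of the 355 pairs whose gap is called in the gas phase, the order in the conductor-like model of toluene is the same in 337, the reverse in none and too close to call in 18; the count takes in this pair too.

Where a further pair of the class comes in, the gap in the gas phase stands for the gap in the conductor-like model of toluene, give or take 0.7 kcal/mol in eight cases of ten; a single barrier moves further, though by less than twice as much: 0.5 kcal/mol in the median against 0.3 kcal/mol; these numbers are on the change of medium alone, not on how true the continuum model is.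

Worked on this pair: a move of 1.1 kcal/mol, beyond the allowance of 0.7 kcal/mol; in the gas phase the two are too close to call; in the conductor-like model of toluene the methoxy member has the lower barrier.

How often such an estimate holds was counted on some computed cases of the class; for further cases it may hold less often.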